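In the dipole `N#C[C:7]#[N+:5][O-:1]` a cyano group sits on C7, which is triply bonded to N5, and N5 carries the formally negative O1. In the alkene `O=C/[CH:2]=[CH:6]/C(F)(F)F` C2 bears the aldehyde group and C6 bears the trifluoromethyl group, on opposite sides of the double bond. The product `N#C[C:7]1=[N:5][O:1][C@H:2](C=O)[C@H:6]1C(F)(F)F` is a five-membered ring. C7-C6 forms and O1-C2 forms, so O1 ends up next to the aldehyde group and C7 next to the trifluoromethyl group. C7-N5 drops to a double bond and C6-C2 drops to a single bond. At the saddle point the reacting atoms form a ring of five atoms, and the aldehyde carbonyl group is s-cis to the reacting C6-C2 double bond.

The forecaster reasoned that the cyano group makes the dipole electron-poor and that the two groups on the alkene make it electron-poor as well. To the forecaster this was a mismatched pair, and the barrier should therefore exceed that of an addition to a plain alkene. The forecaster thought that the linear dipole meets little hindrance, but that the groups on the alkene would add some cost. It reasoned that the s-cis form of the enal would be the poorer conformer, so that counting from the best form should add to the apparent barrier. For the reaction energy the forecaster argued that two pi bonds are traded for two sigma bonds and that the charge separation of the dipole is relieved. It expected a strongly exothermic ring closure, which should be tempered by the two neighbouring substituted centres and by the lost conjugation of the enal.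

A convention comes before any value: energies are given in electronic energy at ωB97M-V/def2-TZVP//B3LYP-D3(BJ)/def2-SVP in the gas phase, unless something else is named, and a barrier is counted from the separated molecules. The calculation finds a barrier in electronic energy above the separated molecules at ωB97M-V/def2-TZVP//B3LYP-D3(BJ)/def2-SVP in the gas phase that comes to 12.2 kcal/mol. On the height of the saddle point, the blind forecast of 15.0 kcal/mol for the barrier in electronic energy above the separated molecules at ωB97M-V/def2-TZVP//B3LYP-D3(BJ)/def2-SVP in the gas phase was 2.8 kcal/mol too high. For the ring closure as a whole, the computed result is a reaction energy of -48.1 kcal/mol in electronic energy between the separate, relaxed molecules of the two sides at ωB97M-V/def2-TZVP//B3LYP-D3(BJ)/def2-SVP in the gas phase. The blind forecast of -42.0 kcal/mol for the reaction energy in electronic energy between the separate, relaxed molecules of the two sides at ωB97M-V/def2-TZVP//B3LYP-D3(BJ)/def2-SVP in the gas phase was 6.1 kcal/mol too high.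

The same saddle point can be quoted in other kinds of energy. With vibrations included, going from electronic energy to electronic energy with zero-point energy at B3LYP-D3(BJ)/def2-SVP in the gas phase moves the barrier, counted from the separated molecules, by 0.2 kcal/mol, which counts as about the same. Going from electronic energy to enthalpy at B3LYP-D3(BJ)/def2-SVP in the gas phase moves the barrier, counted from the separated molecules, by 0.3 kcal/mol, which counts as about the same. The next kind is the free energy: going from electronic energy to free energy (harmonic, 1 atm) at B3LYP-D3(BJ)/def2-SVP in the gas phase raises the barrier, counted from the separated molecules, by 11.6 kcal/mol. In the treatment of low modes after Grimme, the entropy of each vibration lies between that of a harmonic oscillator and that of a free rotor, the closer to the rotor the softer the vibration, while zero-point energy and enthalpy stay harmonic. With it, going from electronic energy to free energy (low modes after Grimme, 1 atm) at B3LYP-D3(BJ)/def2-SVP in the gas phase raises the barrier, counted from the separated molecules, by 12.3 kcal/mol. The harmonic treatment in the other standard state yields a barrier in free energy (harmonic, 1 M) above the separated molecules at ωB97M-V/def2-TZVP//B3LYP-D3(BJ)/def2-SVP in the gas phase that comes to 21.9 kcal/mol. With both changes applied, one has a barrier in free energy (low modes after Grimme, 1 M) above the separated molecules at ωB97M-V/def2-TZVP//B3LYP-D3(BJ)/def2-SVP in the gas phase that comes to 22.6 kcal/mol.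

The level of theory is the remaining variable: keeping the structures of the saddle point and of the minima on both sides as B3LYP-D3(BJ)/def2-SVP gave them, the barrier in electronic energy above the separated molecules in the gas phase is 8.2 kcal/mol at B3LYP-D3(BJ)/def2-SVP, 13.4 kcal/mol at M06-2X/6-311+G(d,p), 10.5 kcal/mol at M06-2X/6-31G(d) and 12.2 kcal/mol at ωB97M-V/def2-TZVP.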